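Which end of the alkyne bonds to which end of the diene here, and how high is the barrier each way?

Let us go slowly and begin with the drawings. The diene is `C[C:9](=[CH2:2])/[CH:3]=[CH:5]/C`. Its end C2 is a bare methylene, and the neighbouring C9 carries a methyl group. Its other end, C5, carries a methyl group of its own, and C3 links C5 to C9. The alkyne is `C[C:6]#[C:8]C#N`: C6 bears a methyl group and C8 bears the cyano group. Each end of the diene can pair with either alkyne carbon, so there are two ways to close a ring.

Path 1 is drawn as `C[C:9](=[CH2:2])/[CH:3]=[CH:5]/C.C[C:6]#[C:8]C#N>>C[C:9]1=[CH:3][C@@H:5](C)[C:8](C#N)=[C:6](C)[CH2:2]1`. Here C2-C6 and C5-C8 form. Path 2 is drawn as `C[C:9](=[CH2:2])/[CH:3]=[CH:5]/C.C[C:6]#[C:8]C#N>>C[C:9]1=[CH:3][C@@H:5](C)[C:6](C)=[C:8](C#N)[CH2:2]1`. Here C2-C8 and C5-C6 form. Both products carry a six-membered ring. In each of them C9-C3 rises to a double bond, C2-C9 drops to a single bond, C3-C5 drops to a single bond, and C6-C8 drops from a triple to a double bond. What differs is the neighbour of C5 in the ring: C8 with its cyano group on path 1, C6 with its methyl group on path 2.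

What would one expect from these structures alone? The forecaster reasoned that the cyano group on C8 would pull density out of the triple bond. It reasoned that C6 would then be the electrophilic alkyne carbon. The forecaster thought that the methyl groups on C5 and C9 would both raise the density at C2. The forecaster judged that C2 should pair with C6. The forecaster argued that path 2 would also force the methyl-bearing carbons C5 and C6 into one bond. The forecaster expected that path 1 would have the lower barrier, and it guessed how wide the gap would be.

Unless the sentence names something else, read every energy as electronic energy at ωB97M-V/def2-TZVP on geometries from B3LYP-D3(BJ)/def2-SVP in the gas phase and every barrier as measured from the separated molecules. On the two barriers, the blind forecast that path 1 would have the lower barrier holds: the barrier in electronic energy above the separated molecules at ωB97M-V/def2-TZVP//B3LYP-D3(BJ)/def2-SVP in the gas phase on path 2, 24.0 kcal/mol, is higher than that on path 1, 22.3 kcal/mol. The blind forecast of 2.5 kcal/mol for the gap by which path 1 would lie below the other, both barriers taken in electronic energy above the separated molecules at ωB97M-V/def2-TZVP//B3LYP-D3(BJ)/def2-SVP in the gas phase, came out 0.8 kcal/mol too large, which counts as a hit. Path 1 is favoured over path 2, of the paths computed: the barrier in electronic energy above the separated molecules at ωB97M-V/def2-TZVP//B3LYP-D3(BJ)/def2-SVP in the gas phase of path 1 lies 1.7 kcal/mol below that of path 2.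

Now let us walk along each path to its saddle point, where the reacting atoms form a ring of six atoms in both cases. Bond orders are Wiberg bond orders in the IAO basis, at B3LYP-D3(BJ)/def2-SVP. Start with the saddle point that joins C2 to C6 and C5 to C8. The optimised structure shows 2.03 Å for C2-C6 and 2.68 Å for C5-C8 at the transition state of path 1. C2-C6 is further along than C5-C8 at the transition state of path 1. Now take the other pairing, where C2 meets C8 and C5 meets C6. This saddle point has 2.29 Å for C2-C8 and 2.32 Å for C5-C6 at the transition state of path 2. C5-C6 and C2-C8 are about equally far along at the transition state of path 2. Set side by side, the synchronicity at the transition state of path 2, 0.97, is larger than that at the transition state of path 1, 0.56.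

How far have the forming bonds come overall? The mean share of their change in bond order that the two forming bonds have made at the transition state of path 2, 28%, and that at the transition state of path 1, 30%, are about the same, and the transition state is early in both paths.

And what of the products at the end of each path? The reaction energy in electronic energy between the separate, relaxed molecules of the two sides at ωB97M-V/def2-TZVP//B3LYP-D3(BJ)/def2-SVP in the gas phase on path 2, -62.9 kcal/mol, and that on path 1, -63.9 kcal/mol, are about the same.

The same two barriers also come out of the calculation that made the geometries: the barrier in electronic energy above the separated molecules at B3LYP-D3(BJ)/def2-SVP in the gas phase on path 1, 14.4 kcal/mol, is lower than that on path 2, 18.8 kcal/mol.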